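How do these two molecules become one ring, and how high is the barrier on the way there?

Look at the ring of atoms in which the bonds change, and read it off the reaction as drawn: `COC(=O)[CH:9]=[N+:3]=[N-:6].CN(C)C(=O)[C:1]#[CH:5]>>COC(=O)[C@@H:9]1[N:3]=[N:6][C:1](C(=O)N(C)C)=[CH:5]1`. As drawn, from left to right, this step is a 1,3-dipolar cycloaddition of a diazo compound to an alkyne. Walk round the reacting atoms and you meet a ring of five: C9, N3, N6, C1 and C5, with C5 joining back to C9. Three of them come from the left-hand molecule, a chain in which C9 is bonded to N3 and N3 to N6. C9 carries a hydrogen and the methyl ester group, N3 bears a formal positive charge and N6 a formal negative one. The other two come from the alkyne: C1 carries the dimethylamide group and C5 carries a hydrogen. Both groups stay outside the ring, the ester group attached to C9 and the dimethylamide group attached to C1.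

Now compare the two sides of the arrow. Two bonds form, C9-C5 and N6-C1, and these close the ring. C9-N3, a double bond on the left, drops to a single bond. C5-C1, a triple bond in the alkyne, is a double bond in the ring. N3-N6 is drawn double on both sides, and in the ring N3 and N6 carry no formal charge. C9 now has four single bonds: to the ester carbon, to N3, to C5 and to its hydrogen.

To follow the path, we need the terms in which it is told. Throughout, the setting, unless another is named: electronic energy, B3LYP-D3(BJ)/def2-SVP, the gas phase, with a barrier measured from the complex of the two partners. By bond order is meant the Wiberg bond order in the IAO basis.

Look at the pairs C9 with C5 and N6 with C1. In the calculation, 1% into the stretch of the path in which the bonds change, the electronic energy at B3LYP-D3(BJ)/def2-SVP in the gas phase stands at 11.3 kcal/mol above the complex of the two partners; C9-C5 is 2.54 Å long (bond order 0.07), N6-C1 is 2.65 Å long (0.04).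

Where does the transition state lie? The transition state is reached at 32% of the stretch of the path in which the bonds change. Judged by how far the bond changes have come at the transition state, 28% on average (under 40% early, over 60% late), the transition state is early; the per cent of the stretch says where it lies on the way, which is another measure.

How high is that point? Its height in the calculation is a barrier of 20.2 kcal/mol at B3LYP-D3(BJ)/def2-SVP in the gas phase, in electronic energy, above the complex of the two partners, and beside it stands a barrier of 22.3 kcal/mol at ωB97M-V/def2-TZVP//B3LYP-D3(BJ)/def2-SVP in the gas phase, in electronic energy, above the complex of the two partners.

Do C9-C5 and N6-C1 change together, or one after the other? Along the path N6-C1 lags behind C9-C5. In figures, C9-C5 reaches half of its change at 41% of the stretch of the path in which the bonds change, and N6-C1 reaches half of its change at 56% of that stretch.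

Now return to the same pairs of atoms, C9 with C5 and N6 with C1, on the other side of the transition state. 73% into the stretch of the path in which the bonds change, the electronic energy at B3LYP-D3(BJ)/def2-SVP in the gas phase stands at 8.2 kcal/mol below the complex of the two partners; C9-C5 is 1.60 Å long (bond order 0.92), N6-C1 is 1.92 Å long (0.71). At 73% of that stretch the path is not yet at its end: the energy there lies 29.2 kcal/mol above the minimum at the product end of the path. The step as a whole carries a reaction energy of -37.4 kcal/mol at B3LYP-D3(BJ)/def2-SVP in the gas phase, in electronic energy, between the minima at the two ends of the path.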